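`COC(=O)c1ccc([CH2:7][CH2:6][O:5][CH:8]=[O:3])cc1>>COC(=O)c1ccc([CH:7]=[CH2:6])cc1.[O:5]=[CH:8][OH:3]`

`FC(F)(F)C(F)(F)[CH2:7][CH2:6][O:5][CH:8]=[O:3]>>[OH:3][CH:8]=[O:5].FC(F)(F)C(F)(F)[CH:7]=[CH2:6]`

The two reactions shown share their class: either one, taken from left to right as drawn, is an ester pyrolysis (syn elimination of an acid from a carboxylic or carbonic ester).

In both members the left-hand side is one molecule, a formate ester, and the right-hand side is two molecules, formic acid and an alkene. On the left-hand side, C7 is bonded to C6 and H7, C6 to O5, and O5 to C8, which carries the carbonyl oxygen O3. The right-hand side has one new bond, H7-O3, and has lost two, H7-C7 and C6-O5. C7-C6 rises to a double bond, the alkene bond of the right-hand side. O5-C8 rises to a double bond and C8-O3 drops to a single bond. In formic acid, O5 is therefore the carbonyl oxygen, and O3 is the hydroxyl oxygen that carries the former H7. The one group that is changed is the substituent on C7: a 4-(methoxycarbonyl)phenyl group in the 4-(methoxycarbonyl)phenyl member and a pentafluoroethyl group in the pentafluoroethyl member. In each member this group stands directly on C7, an atom whose bonds change, on both sides of the reaction: on the left-hand side on the carbon that carries H7, on the right-hand side on an alkene carbon. In the 4-(methoxycarbonyl)phenyl member a ring carbon is bonded to C7, and the methoxycarbonyl group stands para to it on the ring. In the pentafluoroethyl member a carbon bearing two fluorines is bonded to C7, and that carbon carries a trifluoromethyl group.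

The four reaction energies are computed at B3LYP-D3(BJ)/def2-SVP for the gas phase; reaction energies are ranked with their signs, the more negative being the lower, and not ranked at 1.0 kcal/mol or less apart; structures are not part of the comparison: reactants and products are those of B3LYP-D3(BJ)/def2-SVP, and so are the harmonic frequencies; either member's reaction energy is a difference between the separate, relaxed molecules of the two sides: right-hand side less left-hand side; in the zero-point-corrected energy each molecule's electronic energy is raised by the zero-point energy of its harmonic vibrations.

The reaction energies in electronic energy are 17.5 kcal/mol (the 4-(methoxycarbonyl)phenyl member) and 22.2 kcal/mol (the pentafluoroethyl member): the 4-(methoxycarbonyl)phenyl member is lower in reaction energy by 4.7 kcal/mol.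

The 4-(methoxycarbonyl)phenyl member's reaction energy in the zero-point-corrected energy amounts to 14.2 kcal/mol, the pentafluoroethyl member's to 18.8 kcal/mol; the 4-(methoxycarbonyl)phenyl member's reaction energy is the lower of the two, by 4.6 kcal/mol.

The difference, the pentafluoroethyl member's reaction energy less the 4-(methoxycarbonyl)phenyl member's, is itself a reaction energy: that of a formal exchange, the pentafluoroethyl member's reaction run forwards and the 4-(methoxycarbonyl)phenyl member's run backwards.

The shifts from electronic energy to the zero-point-corrected energy are -3.3 kcal/mol (the 4-(methoxycarbonyl)phenyl member) and -3.4 kcal/mol (the pentafluoroethyl member); the difference between the two changes by 0.1 kcal/mol, from +4.7 kcal/mol to +4.6 kcal/mol.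

For this class the count runs over 156 pairs, which draw on 168 reactions: a pair's difference changes by a median of 0.2 kcal/mol, against 3.0 kcal/mol for a reaction energy alone, both as sizes; in eight pairs out of ten the change is 0.4 kcal/mol or less; for the 87 pairs that can be ranked in electronic energy, the ranking in the zero-point-corrected energy is the same in 84, reversed in none and too close to call in 3; this pair is part of that count.

For one more pair from the class, no correction is applied: the difference in electronic energy is taken over in the zero-point-corrected energy, and eight times out of ten that misses by 0.4 kcal/mol or less; the lower member stays the lower in 84 of 87 pairs that can be ranked; the 0.2 kcal/mol of a difference compares with 3.0 kcal/mol for a reaction energy on its own: at least double; the 0.4 kcal/mol reflects how the differences scatter, not how accurate the harmonic treatment is.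

The rule, applied to this pair, misses by 0.1 kcal/mol, within the 0.4 kcal/mol allowed; in electronic energy as in the zero-point-corrected energy, the lower reaction energy belongs to the 4-(methoxycarbonyl)phenyl member.

How often such an estimate holds was counted on some computed cases of the class; for further cases it may hold less often.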